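Take the bonds that have to be made and broken in `Fc1c(F)c(F)c([CH2:1][C:4]Cl)c(F)c1F>>Fc1c(F)c(F)c(/[CH:1]=[CH:4]/Cl)c(F)c1F`: H1-C4 forms, H1-C1 breaks, and C1-C4 rises to a double bond. Look at the left side with me. C4 holds the chlorine and has just two neighbours in the drawing, while C1 holds H1 and the ring with five fluorine atoms. The step drawn here, read from left to right, is a 1,2-shift of hydrogen in a singlet carbene.

One saddle point lies between those two structures, yet you can quote its barrier as several numbers. So ask yourself three things. How high is it? In which kind of energy are you counting? Where does the count start?

Before any number, you need the convention: energies are given in electronic energy at ωB97M-V/def2-TZVP//B3LYP-D3(BJ)/def2-SVP in the gas phase, unless something else is named, and a barrier is counted from the reactant at its lowest located minimum. The calculation gives the step a 14.5 kcal/mol barrier in electronic energy above the reactant at its lowest located minimum at ωB97M-V/def2-TZVP//B3LYP-D3(BJ)/def2-SVP in the gas phase.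

Now walk through the kinds of energy, one at a time. Zero-point energy is the vibrational energy that a molecule keeps even at absolute zero. With that term included, the step carries a 12.4 kcal/mol barrier in electronic energy with zero-point energy above the reactant at its lowest located minimum at ωB97M-V/def2-TZVP//B3LYP-D3(BJ)/def2-SVP in the gas phase. What does that look like as a shift? Going from electronic energy to electronic energy with zero-point energy at B3LYP-D3(BJ)/def2-SVP in the gas phase lowers the barrier, counted from the reactant at its lowest located minimum, by 2.1 kcal/mol.

What comes next? Enthalpy, and there you find a 12.2 kcal/mol barrier in enthalpy above the reactant at its lowest located minimum at ωB97M-V/def2-TZVP//B3LYP-D3(BJ)/def2-SVP in the gas phase. Free energy is the next kind, and for the step you read a 13.1 kcal/mol barrier in free energy (harmonic, 1 atm) above the reactant at its lowest located minimum at ωB97M-V/def2-TZVP//B3LYP-D3(BJ)/def2-SVP in the gas phase. Switch the standard state and you have a 13.1 kcal/mol barrier in free energy (harmonic, 1 M) above the reactant at its lowest located minimum at ωB97M-V/def2-TZVP//B3LYP-D3(BJ)/def2-SVP in the gas phase.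

And the low modes? Give them their own treatment, and the saddle point stands at a 12.6 kcal/mol barrier in free energy (low modes after Grimme, 1 atm) above the reactant at its lowest located minimum at ωB97M-V/def2-TZVP//B3LYP-D3(BJ)/def2-SVP in the gas phase. The other standard state then gives a 12.6 kcal/mol barrier in free energy (low modes after Grimme, 1 M) above the reactant at its lowest located minimum at ωB97M-V/def2-TZVP//B3LYP-D3(BJ)/def2-SVP in the gas phase.

From where do you count? The drawing has one molecule on the left, so no second partner enters. Another starting point gives the saddle point a 13.5 kcal/mol barrier in electronic energy above the minimum at the reactant end of the path at ωB97M-V/def2-TZVP//B3LYP-D3(BJ)/def2-SVP in the gas phase.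

Where does the step lead? The path ends in `Fc1c(F)c(F)c(/[CH:1]=[CH:4]/Cl)c(F)c1F`, where C4 carries the former H1 and the chlorine. The step has a reaction energy in electronic energy between the minima at the two ends of the path at ωB97M-V/def2-TZVP//B3LYP-D3(BJ)/def2-SVP in the gas phase that comes to -59.4 kcal/mol. The path shows a reaction energy in electronic energy between the minima at the two ends of the path at B3LYP-D3(BJ)/def2-SVP in the gas phase that comes to -64.7 kcal/mol.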